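How do I read this step from its drawing, atom by atom?

Start with the groups on and next to the reacting atoms, all of them readable from the drawing: `C[C:2]1=[C:8](C2OCCO2)[C:5](=[O:6])[C:10](=[O:4])[O:9]1>>C[C:2]([C:8](C1OCCO1)=[C:5]=[O:6])=[O:9].[C-:10]#[O+:4]`. As drawn, from left to right, this step is a loss of carbon monoxide from a furan-2,3-dione to an alpha-oxoketene.

The reactant is a five-membered ring of four carbons and one oxygen. C2 carries a methyl group and is double-bonded to C8. C8 carries a dioxolane ring, attached through the carbon between that ring's two oxygens. C5 is a ketone carbon with O6 on it. Next to it, C10 is a carbonyl carbon with O4 on it, and C10 is bonded to the ring oxygen O9, which is also bonded to C2.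

On the product side stand two molecules. One is the open-chain ketene: C2 is a carbonyl carbon with O9 on it, and C8, C5 and O6 make up the ketene unit. The other is carbon monoxide, made of C10 and O4, drawn with a triple bond, a negative formal charge on C10 and a positive one on O4.

O9-C10 breaks, and C10-C5 breaks. No new pair of atoms is joined. O9-C2 rises to a double bond, C5-C8 rises to a double bond, and C8-C2 drops to a single bond.

The energies are electronic, in the gas phase; by reaction energy is meant the difference between the separate, relaxed molecules of the two sides; both levels are run on one set of geometries, from B3LYP-D3(BJ)/def2-SVP. The reaction energy of this step is 21.9 kcal/mol at B3LYP-D3(BJ)/def2-SVP, 15.0 kcal/mol at ωB97M-V/def2-TZVP, a shift of -6.9 kcal/mol. Among the 350 steps counted for this class, the same change of level shifts the reaction energy by -8.0 kcal/mol in the median, by -8.7 kcal/mol to -6.3 kcal/mol in eight of ten; among those counted, this step lies inside that span. As to a further step of the class, the reaction energy at ωB97M-V/def2-TZVP is estimated as the one at B3LYP-D3(BJ)/def2-SVP less 8.0 kcal/mol, allowing 1.7 kcal/mol, that span's farthest reach from its median; such a margin covers the move from one level to the other and says nothing of the error left at the second. Applied to this step, the rule turns 21.9 kcal/mol into 13.9 kcal/mol (less 8.0 kcal/mol); the value computed at ωB97M-V/def2-TZVP is 15.0 kcal/mol; the difference, 1.1 kcal/mol, is inside the margin.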